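The diene `C/[CH:7]=[CH:9]/[CH:6]=[CH2:8]` carries a methyl group on its terminal carbon C7, and its other terminus, C8, is a methylene end. The chain between these two termini runs through C9 and C6, each with one hydrogen. The alkene `N#C[C:1](C#N)=[CH2:3]` has both cyano groups on C1, and its other carbon, C3, is a methylene end with no substituent. Each terminus of the diene can bond to either carbon of the alkene, and that leaves two pairings.

The ortho path is drawn `C/[CH:7]=[CH:9]/[CH:6]=[CH2:8].N#C[C:1](C#N)=[CH2:3]>>C[C@H:7]1[CH:9]=[CH:6][CH2:8][CH2:3][C:1]1(C#N)C#N`. Here C8-C3 forms and C7-C1 forms, and the product `C[C@H]1C=CCCC1(C#N)C#N` has the methyl-bearing carbon bonded to the carbon with the two cyano groups. The meta path is drawn `C/[CH:7]=[CH:9]/[CH:6]=[CH2:8].N#C[C:1](C#N)=[CH2:3]>>C[C@H:7]1[CH:9]=[CH:6][CH2:8][C:1](C#N)(C#N)[CH2:3]1`. Here C8-C1 forms and C7-C3 forms, and in the product `C[C@H:7]1[CH:9]=[CH:6][CH2:8][C:1](C#N)(C#N)[CH2:3]1` the methylene carbon C3 stands between C7 and C1. Each product is drawn with a ring of six atoms. On both paths C6-C9 rises to a double bond, C8-C6 drops to a single bond, C9-C7 drops to a single bond and C3-C1 drops to a single bond. The two paths differ only in which carbon meets which.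

The forecaster reasoned that the methyl group on C7 would push electron density along the conjugated chain and leave the largest frontier coefficient on C8. The forecaster reasoned that the two cyano groups would pull the coefficient of the accepting orbital away from C1 and toward C3. The best orbital match should then pair C8 with C3 and C7 with C1. The meta pairing would set the large coefficient on C8 against the small one on C1, a worse electronic match. The forecaster expected that the ortho path would have the lower barrier. The forecaster mistakenly thought that two withdrawing groups on a single carbon would weaken the regiochemical bias, which such groups in fact strengthen, and so expected them to limit the gap between the barriers.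

Energies are given in electronic energy at ωB97M-V/def2-TZVP//B3LYP-D3(BJ)/def2-SVP in the gas phase and a barrier is counted from the separated molecules, unless something else is named. The blind forecast that the ortho path would have the lower barrier holds: the barrier in electronic energy above the separated molecules at ωB97M-V/def2-TZVP//B3LYP-D3(BJ)/def2-SVP in the gas phase on the ortho path, 10.3 kcal/mol, is lower than that on the meta path, 13.9 kcal/mol. On the size of the gap between the two paths, the blind forecast of 2.0 kcal/mol for the gap by which the ortho path would lie below the other, both barriers taken in electronic energy above the separated molecules at ωB97M-V/def2-TZVP//B3LYP-D3(BJ)/def2-SVP in the gas phase, came out 1.6 kcal/mol too small, which counts as a hit.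

Each path can now be followed to its transition state, where the reacting atoms form a ring of six atoms. Bond orders are Wiberg bond orders in the IAO basis, at B3LYP-D3(BJ)/def2-SVP. The ortho path comes to lengths of 2.03 Å for C8-C3 and 2.72 Å for C7-C1 at the ortho transition state. At the ortho transition state, C8-C3 is further along than C7-C1. The two forming bonds have made 31% of their change in bond order on average at the ortho transition state, alongside a synchronicity of 0.50 at the ortho transition state. The meta path comes to lengths of 2.56 Å for C8-C1 and 2.03 Å for C7-C3 at the meta transition state. C7-C3 is further along than C8-C1 at the meta transition state. The two forming bonds have made 35% of their change in bond order on average at the meta transition state, alongside a synchronicity of 0.62 at the meta transition state.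

Now the verdict on the fork: the ortho path is favoured over the meta path, of the paths computed. The barrier in electronic energy above the separated molecules at ωB97M-V/def2-TZVP//B3LYP-D3(BJ)/def2-SVP in the gas phase of the meta path lies 3.6 kcal/mol above that of the ortho path.

What sets the two transition states apart? The transition state is early in both paths. How far have the forming bonds come on each path? The mean share of their change in bond order that the two forming bonds have made at the ortho transition state, 31%, and that at the meta transition state, 35%, are about the same. And how evenly do the two bonds form? The synchronicity at the ortho transition state, 0.50, is smaller than that at the meta transition state, 0.62.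

Turning to the two ring products, the reaction energy in electronic energy between the separate, relaxed molecules of the two sides at ωB97M-V/def2-TZVP//B3LYP-D3(BJ)/def2-SVP in the gas phase on the ortho path, -47.4 kcal/mol, and that on the meta path, -46.4 kcal/mol, are about the same. A final comparison returns to the barriers: the barrier in electronic energy above the separated molecules at B3LYP-D3(BJ)/def2-SVP in the gas phase on the meta path, 7.8 kcal/mol, is higher than that on the ortho path, 3.4 kcal/mol.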